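Which bonds have to change in `CN1CN([C@H]2C[C@H]([OH:7])[C@@H](CO)O2)C(=O)NC1=O.CC(C)[C:9](=O)[n+:6]1ccc(N2CCCC2)cc1.CC(=O)[O-:1]>>CC(C)[C:9](=O)[O:7][C@H]1C[C@H](N2CN(C)C(=O)NC2=O)O[C@@H]1CO.CC(=O)[OH:1].c1c[n:6]ccc1N1CCCC1`? O7-C9 forms and H7-O1 forms; C9-N6 breaks and O7-H7 breaks. What happens here is an acyl transfer from an acyl pyridinium ion to an alcohol, with a carboxylate taking the proton.

What stands on or next to these atoms? The substrate has two hydroxyl groups. O7 belongs to the one on a ring carbon, and H7 sits on O7. That ring carbon has a ring methylene group on one side and, on the other, the ring carbon that bears the second hydroxyl group through a methylene group. C9 is a carbonyl carbon with an isopropyl group on one side and N6 on the other. N6 is the ring nitrogen of the isobutyryl pyrrolidinopyridinium and bears the formal positive charge. The pyrrolidine ring is bonded through its nitrogen to the ring carbon opposite N6. O1 is an oxygen of the acetate and bears the formal negative charge.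

The drawing gives neither lengths nor energies, and each of those has to be asked for. How long are the bonds that break in the reactant? For these, the optimised structure shows C9-N6 of length 1.48 Å at the start of the path and O7-H7 at 1.01 Å at the reactant end of the path.

At the transition state, how close has O7 come to C9, what has become of C9-N6, and does H7 sit nearer to O7 or to O1? The transition state has lengths of 2.02 Å for O7-C9 and 1.22 Å for H7-O1 and 1.52 Å for C9-N6 and 1.19 Å for O7-H7. For the new bonds, the optimised structures have O7-C9 at 1.36 Å at the product end of the path and H7-O1 at 0.98 Å at the path's product end.

A length alone is a distance, and the sceptic wants to know how much bond is there. For that question, bond orders are Wiberg's, taken from GFN2-xTB. How much bond do the new contacts carry at the saddle point? The calculation gives an O7-C9 bond order of 0.27 in the transition structure and an H7-O1 bond order of 0.42. And the bonds that break? Here the same structure has a C9-N6 bond order of 0.85 and an O7-H7 bond order of 0.40.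

What remains open is the energy: how high is the barrier, and where does the step end? For the energies, values are gas-phase electronic energy, measured from the minimum at the start of the path; in that minimum the molecules form one complex. The source of energies and structures is a neural network potential, OrbMol v2. The potential stands in for ωB97M-V with def2-TZVPD. Each electronic energy holds a correction from a small network trained on related steps at the potential's target DFT level. This step has a 5.0 kcal/mol barrier. Its overall balance is a -15.2 kcal/mol reaction energy between the path's two minima, where the products remain together as one complex. Just one starting conformer and arrangement of the partners was followed. Zero-point energy is missing from the electronic energies, while a hydrogen moves in this step. The drawing leaves out a hydrogen bond from a hydroxyl hydrogen that stays on its atom to a carbonyl oxygen (one bond from C9), present at the transition state and at the end. The path ends with the pyridine off the carbon, and a shallow adduct in between cannot be ruled out at the reference level.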